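What can I read off this step when all I have is its drawing?

Look at the groups on and beside the reacting atoms in the drawing: `FC[CH:1]=[O+:6][BH3-:7]>>FC[CH2:1][O:6][BH2:7]`.

As drawn, from left to right, this step is a hydride shift from boron to carbon in the Lewis adduct of a borane and a carbonyl compound.

On the left stands one molecule that holds two opposite formal charges. C1 carries a fluoromethyl group and one hydrogen, and a double bond links it to O6. O6 bears the formal positive charge and B7 the formal negative charge. Three hydrogens sit on B7, and H7 is one of them. On the right stands one molecule again, and no atom in it bears a formal charge. Here C1 carries two hydrogens, the former H7 being the new one, and B7 carries two hydrogens. The bond that is new on the product side is H7-C1. The bond that is gone is B7-H7. In the same step, C1-O6 drops to a single bond.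

Both reaction energies are differences between the reactant and the product, each at its lowest located minimum, product side less reactant side; the class is one in which one molecule becomes another; the level is B3LYP-D3(BJ)/def2-SVP in the gas phase, for geometries and harmonic frequencies too. This step's reaction energy: -42.6 kcal/mol in electronic energy, -39.5 kcal/mol with zero-point energy; the correction is +3.1 kcal/mol. With the count of molecules unchanged no vibration is won from free motion or lost to it; each vibration holds zero-point energy even at absolute zero, and the correction comes from how stiff the vibrations are on either side. Across all classes, over 14,077 computed steps in which one molecule becomes another (none larger than 26 non-hydrogen atoms), the middle one of the corrections is 0.0 kcal/mol; four in five stay between -0.9 kcal/mol and +1.8 kcal/mol; a step of an unknown class can go by its electronic reaction energy alone, give or take 1.8 kcal/mol. The 253 steps counted for this class have their median correction at +2.6 kcal/mol, and four in five of the corrections lie between +2.1 kcal/mol and +2.8 kcal/mol; this step's own correction lies over that range. With the class known, add 2.6 kcal/mol to a further step's electronic reaction energy to get the one with zero-point energy, with a margin of 0.5 kcal/mol, that range's farthest reach from its median; neither margin says how accurate a reaction energy is at this level: each measures the spread of the correction. On this step the coarser rule adds nothing: -42.6 kcal/mol against -39.5 kcal/mol computed, 3.1 kcal/mol apart, outside the coarser rule's margin of 1.8 kcal/mol. The class's rule yields -42.6 kcal/mol plus 2.6 kcal/mol, that is -40.0 kcal/mol, and leaves 0.5 kcal/mol to the computed -39.5 kcal/mol: inside the class's margin of 0.5 kcal/mol; of the two the class's rule lands nearer; a step beyond the end of the class's range that lies nearer the median can still lie inside the class's margin, which is that range's longer side.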